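`C[B:8](C)[CH2:6]/[CH:5]=[CH:9]\c1ccc(Cl)cc1`

Boron B8 carries two methyl groups and sits on the methylene carbon C6. C6 is joined to C5, C5 is double-bonded to C9, and C9 bears a hydrogen and the chlorophenyl ring. The step as drawn is `C[B:8](C)[CH2:6]/[CH:5]=[CH:9]\c1ccc(Cl)cc1>>C[B:8](C)[C@@H:9](c1ccc(Cl)cc1)[CH:5]=[CH2:6]`. The step drawn here, read from left to right, is a 1,3-borotropic shift of an allylboron compound. In the drawing B8-C9 forms and B8-C6 breaks, while C6-C5 rises to a double bond and C5-C9 drops to a single bond. On the right-hand side C9 carries boron, the ring and a hydrogen, and C5 and C6 make up a terminal vinyl group. B8 keeps its two methyl groups on both sides, and C5 stays bonded to C6 and C9.

From these structures the forecaster reasoned that the empty orbital on B8 would overlap with C6 and C9 at once. It expected a bridged arrangement with boron partly bonded to both carbons. The forecaster judged that the structures offered no sign of an intermediate, so it expected a single stage with one transition state. The two bond changes at B8 should run together on that path. The forecaster argued that the product would be less stable than the reactant because the double bond would lose its conjugation with the ring and boron would move to a more substituted carbon. The step should then be uphill, and its transition state should lie late. The forecaster reasoned that no bond would break fully before the new one formed, and it thought that the energy of reaction would add to the barrier. The partial loss of conjugation in the bridged geometry should add to the barrier as well.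

Now the calculation. What follows is electronic energy at B3LYP-D3(BJ)/def2-SVP in the gas phase wherever nothing else is named, with each barrier counted from the minimum at the reactant end of the path. By bond order is meant the Wiberg bond order in the IAO basis. The blind forecast that the path would run in one stage holds: the path has a single stage.

Take the two bonds at B8 on the climb: at 24% of the stretch of the path in which the bonds change the electronic energy at B3LYP-D3(BJ)/def2-SVP in the gas phase is 9.9 kcal/mol above the minimum at the reactant end of the path, with B8-C9 at 2.37 Å (bond order 0.22), B8-C6 at 1.63 Å (0.85). Where does the transition state lie? The transition state comes at 56% of the stretch of the path in which the bonds change. The blind forecast that the transition state would be late does not hold: judged by how far the bond changes have come at the transition state, 54% on average (under 40% early, over 60% late), the transition state is central; the per cent of the stretch says where it lies on the way, which is another measure.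

How high does the transition state stand? The calculation gives a 13.1 kcal/mol barrier in electronic energy above the minimum at the reactant end of the path at ωB97M-V/def2-TZVP//B3LYP-D3(BJ)/def2-SVP in the gas phase. Beside it stands a 16.2 kcal/mol barrier in electronic energy above the minimum at the reactant end of the path at B3LYP-D3(BJ)/def2-SVP in the gas phase. The blind forecast of 15.0 kcal/mol for the barrier in electronic energy above the minimum at the reactant end of the path at B3LYP-D3(BJ)/def2-SVP in the gas phase lies 1.2 kcal/mol under the calculated value and counts as a hit.

Do B8-C9 and B8-C6 change together, or one after the other? The blind forecast that the two bonds would change together along the path is left without a verdict here.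

Back to the same two bonds at B8: at 75% of the stretch of the path in which the bonds change the electronic energy at B3LYP-D3(BJ)/def2-SVP in the gas phase is 13.6 kcal/mol above the minimum at the reactant end of the path, with B8-C9 at 1.67 Å (bond order 0.77), B8-C6 at 2.20 Å (0.30). At 75% of that stretch the path is not yet at its end: the energy there lies 8.7 kcal/mol above the minimum at the product end of the path. The step has a reaction energy of 4.9 kcal/mol in electronic energy between the minima at the two ends of the path at B3LYP-D3(BJ)/def2-SVP in the gas phase.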